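`C[C:1]1(C)[CH:8]=[CH:6][CH:3]=[CH:2][S:5]1>>C[C:1](C)=[CH:8]/[CH:6]=[CH:3]\[CH:2]=[S:5]`

`CCC[C:8]1=[CH:6][CH:3]=[CH:2][S:5][C:1]1(C)C>>CCC[C:8](/[CH:6]=[CH:3]\[CH:2]=[S:5])=[C:1](C)C`

One class holds both reactions shown: taken from left to right as drawn, either one is a six-electron ring opening of a 2H-thiopyran, in which the bond from sulfur to the saturated ring carbon breaks, to an open-chain thiocarbonyl compound with a cis middle double bond.

Both reactions share the same six reacting atoms, S5, C1, C8, C6, C3 and C2, and in both C1 bears two methyl groups. On the left-hand side of each reaction, these atoms form a six-membered ring of one sulfur and five carbons, in which S5 is bonded to C1 and to C2 and C1 is the saturated ring carbon. On the right-hand side of each stands an open chain with sulfur at one end, on C2, and the two methyl groups on C1 at the other. S5-C1 breaks, and the ring is open. S5-C2, C1-C8 and C6-C3 each rise to a double bond. C8-C6 and C3-C2 each drop to a single bond. One group separates the two reactions, and it sits on C8. The hydrogen member has a hydrogen atom there and the propyl member has a propyl group, attached through its terminal carbon. On the left-hand side this group is a substituent of the ring, and on the right-hand side a substituent of the chain. In both cases it stands directly on an atom whose bonds change.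

Only the kind of energy changes; level and medium stay B3LYP-D3(BJ)/def2-SVP and the gas phase; the four numbers rest on the structures optimised at B3LYP-D3(BJ)/def2-SVP, on which the harmonic frequencies are computed at the same level; which member has the lower, that is the more negative, reaction energy is said only for differences above 1.0 kcal/mol; one definition serves both members: right-hand side less left-hand side, taken between the reactant and the product, each at its lowest located minimum; in the free energies the temperature is 298.15 K and each molecule is an ideal gas at 1 atm.

In electronic energy the hydrogen member shows a reaction energy of 10.9 kcal/mol, the propyl member one of 16.7 kcal/mol; the two differ by 5.8 kcal/mol, with the hydrogen member the lower.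

For the reaction energy in free energy the calculation returns 7.8 kcal/mol for the hydrogen member and 13.3 kcal/mol for the propyl member; the hydrogen member's reaction energy is the lower of the two, by 5.5 kcal/mol.

Run the propyl member's reaction forwards and the hydrogen member's backwards, on paper: the energy of that exchange is the propyl member's reaction energy less the hydrogen member's.

The hydrogen member's reaction energy shifts by -3.1 kcal/mol between electronic energy and free energy; the propyl member's shifts by -3.4 kcal/mol; the difference reads +5.8 kcal/mol in electronic energy and +5.5 kcal/mol in free energy and so changes by 0.3 kcal/mol.

For this class the count runs over 222 pairs, which draw on 205 reactions: this change of the kind of energy shifts a reaction energy by 2.8 kcal/mol and the difference within a pair by 0.3 kcal/mol, median sizes; in eight pairs out of ten the difference changes by at most 0.6 kcal/mol; for the 181 pairs that can be ranked in electronic energy, the ranking in free energy is the same in 171, reversed in none and too close to call in 10; this pair is one of the pairs counted for the class.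

For one more pair from the class, the difference in electronic energy is kept as the estimate in free energy, with 0.6 kcal/mol either way covering eight cases out of ten; of the 181 ranked pairs the ranking survives in 171; a difference changes by 0.3 kcal/mol in the median, a reaction energy on its own shifts by 2.8 kcal/mol: at least twice as much; the 0.6 kcal/mol reflects how the differences scatter, not how accurate the harmonic treatment is.

In this pair the difference changes by 0.3 kcal/mol, within the rule's 0.6 kcal/mol; and the hydrogen member keeps the lower reaction energy from electronic energy to free energy.

How often such an estimate holds was counted on some computed cases of the class; for further cases it may hold less often.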